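What does it cost the radical carbon on this ring to reach the allyl group on the nitrogen next door? We write the step out: `N(C1CC(C)(C)NC(C)(C)C1)C(C(N(c1c(cc(c[c:3]1)Cl)OC)C[CH:1]=[CH2:5])=O)=O>>CC1(NC(C)(CC(NC(=O)C(=O)N2c3c(OC)cc(Cl)c[c:3]3[C@@H:1]([CH2:5])C2)C1)C)C`. Read left to right, the step is a five-membered ring closure by an aryl radical on an allyl group.

On the left, C3 is the radical carbon of the benzene ring. Its ring neighbour bears the nitrogen, the ring carbon beyond that bears the methoxy group, and a chlorine sits on the ring as well. The nitrogen also carries a chain of two carbonyl groups ending in an amide to a piperidine ring with four methyl groups. C1 is the inner alkene carbon of the allyl group, and C5 is its terminal methylene.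

One bond forms, C1-C3. C5-C1 becomes single, and in the product C5 is the radical carbon, a methylene end on C1.

So we put two questions on the board. How far apart are C1 and C3 at the saddle point? And how long is C5-C1 across the three pictures?

For the new bond, the optimised structure shows a C1-C3 distance of 2.29 Å in the transition structure, set against a C1-C3 distance of 1.52 Å in the path's last minimum. The alkene carbons show C5-C1 measuring 1.32 Å at the reactant end of the path, a C5-C1 distance of 1.35 Å in the transition state and a C5-C1 distance of 1.48 Å at the path's product end.

Now we come to the energies. For these, the measure is gas-phase electronic energy, from the path's first minimum. Energies and geometries were computed with OrbMol v2, a neural network potential.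

How high is the climb for C3? The calculation finds a barrier of 2.4 kcal/mol. And where does the step end? We write down a reaction energy of -33.5 kcal/mol from start to end of the path. A single starting conformer lies behind the barrier. The potential imitates ωB97M-V/def2-TZVPD.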